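`C1CN2C[C@H](NC(c3cc4c[c:3](ccn4c3)[Cl:6])=O)C1CC2.c1c[c:8]([O-:7])ccc1`

Two bonds are on the board today, C3-O7 and C3-Cl6, and here they are in the reaction as drawn: `C1CN2C[C@H](NC(c3cc4c[c:3](ccn4c3)[Cl:6])=O)C1CC2.c1c[c:8]([O-:7])ccc1>>c1n2cc[c:3]([O:7][c:8]3ccccc3)cc2cc1C(=O)N[C@H]1CN2CCC1CC2.[Cl-:6]`. C3-O7 forms and C3-Cl6 breaks. In kind, the step is an attack of an anion on a halogen-bearing aromatic carbon.

Read the two sides with me. On the left, C3, a ring carbon of the substrate, bears Cl6, and the formal negative charge stands on O7 of the phenoxide. On the right, O7 links C3 to C8, and the formal negative charge stands on Cl6, now a chloride ion. What do you want to know about the saddle point between these two pictures? How high it is, of course. But high in which kind of energy? And counted from where?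

Let us fix the terms: counting starts at the separated molecules, with gas-phase electronic energy, unless noted. OrbMol v2 (a neural network potential) supplied both geometries and energies. The calculation gives the saddle point a barrier of 2.7 kcal/mol above the separated molecules, in electronic energy. The barrier is that of a single starting conformer.

Now change the kind of energy and go to free energy. Low modes after Grimme means this: each vibration's entropy is placed between that of a harmonic oscillator and that of a free rotor, nearer the rotor the softer the vibration, while zero-point energy and enthalpy stay harmonic. With that treatment the same saddle point has a barrier of 16.3 kcal/mol above the isolated molecules, in free energy (1 atm, 298 K, Grimme's treatment of low modes). Put as a shift, on the scale of free energy, the barrier counted from the separate molecules is 13.6 kcal/mol above its value in electronic energy.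

Next, the second question. What if you count from the two partners once they have come together? The saddle point then has a barrier of 21.3 kcal/mol above the partners' complex, in electronic energy. Counting from the two partners' complex instead of the separate molecules adds 18.6 kcal/mol to the electronic barrier. And in free energy? The saddle point has a barrier of 21.5 kcal/mol above the complex of both partners, in free energy.

Where does the step lead? This step has a reaction energy of -17.9 kcal/mol between the minima at either end, with the products together as one complex (a count from the complex of the reactants, not from the separate molecules), in electronic energy. The potential aims to copy ωB97M-V in def2-TZVPD. The energy of the saddle point was lowered by three tenths of a kcal/mol, to match DFT on similar steps.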